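`[CoH:6]<-1(<-[CH2:1]=[CH:5]1c1c(cccc1)/C=C/c1c(C#N)c(oc2c1cc(Cl)cc2)=O)(<-[P:3](c1ccccc1)(C)C)(<-[C-]#[O+])<-[C-:4]#[O+]`

The organic partner is a vinylbenzene, held side-on by Co6 through C1 and C5; next to the vinyl group, its benzene ring carries an ethenyl link that ends in a coumarin bearing cyano and chloro groups. The step reads as follows: `[CoH:6]<-1(<-[CH2:1]=[CH:5]1c1c(cccc1)/C=C/c1c(C#N)c(oc2c1cc(Cl)cc2)=O)(<-[P:3](c1ccccc1)(C)C)(<-[C-]#[O+])<-[C-:4]#[O+]>>[Co:6](<-[C-]#[O+])(<-[P:3](C)(C)c1ccccc1)(<-[C-:4]#[O+])[C@@H:5]([CH3:1])c1ccccc1/C=C/c1c(C#N)c(=O)oc2ccc(cc12)Cl`

Arrows mark atoms through which ligands lend electrons to the metal, and arrows from neighbouring carbons stand together for one side-on hold. In the starting complex Co6 holds dimethylphenylphosphine and two carbon monoxide ligands, and H6 is bonded to the metal as well. The step is an insertion of an alkene into a cobalt-hydrogen bond that gives the branched alkyl. The moving atoms are H6, C1 and C5, with Co6 at the centre, and the cyano, chloro and coumarin groups stand as spectators at the far end of the chain. C1-H6 forms, and Co6-H6 and Co6-C1 pass into an agostic contact. In the final drawing, C5 carries Co6, the benzene ring and a methyl group. OrbMol v2 (a neural network potential) gave both energies and geometries; OrbMol v2 imitates ωB97M-V/def2-TZVPD, and a small network trained at that level on similar steps corrected both geometries and energies.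

How does the alkene lie on the metal? The alkene starts lined up with the bond from Co6 to H6. Which ligand stands across from the migrating atom, and does it keep its place? At the start P3 stands opposite H6 on Co6, and at the end it still stands opposite H6. Does the new methyl group leave the metal? It is not drawn, but at the end H6 and C1 are still held by Co6, an agostic contact. Which spin state do the calculations use? The complex was taken as a singlet throughout.

What happens to the alkene carbons? C5-C1 is 1.36 Å at the start, 1.40 Å at the transition state and 1.46 Å at the end. Co6-C5 passes from 2.10 Å in the transition state to 2.00 Å at the end. How do the contacts of the metal with H6 and C1 develop? At the start Co6-H6 is 1.47 Å, at the saddle point 1.49 Å, at the end 1.62 Å, and at the transition state C1-H6 is 1.64 Å, at the end 1.23 Å. Co6-C1 goes from 2.20 Å at the start to 2.12 Å at the transition state and to 2.13 Å at the end. The angle Co6-H6-C1 measures 85° at the saddle. What do the ligands do meanwhile? Co6-P3 passes from 2.20 Å through 2.18 Å in the transition state to 2.15 Å, and Co6-C4 runs from 1.75 Å at the start to 1.77 Å in the transition state and to 1.80 Å at the end.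

Counting starts at the starting form, with gas-phase electronic energy. The step crosses a 2.0 kcal/mol barrier. One starting conformer underlies the barrier. The second minimum sits 1.7 kcal/mol below the first, and the same saddle point presents 3.7 kcal/mol for the reverse step. One barrier of the step, forward or back, lies near the error of the method. Zero-point energy is missing from the electronic energies, while a hydrogen moves in this step. Forms with the ligands rearranged were not computed, and no other reactive group of the molecule was tried. The earlier and later steps of the cycle were not calculated. The drawing fixed which carbon ends on cobalt, and the calculation did not choose it.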